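Two bonds have to be made and one broken in `CC(C)(c1ccccc1)[C:9]#[CH:1].C[B:5](Cl)[Cl:7]>>CC(C)(c1ccccc1)/[C:9](=[CH:1]/[Cl:7])[B:5](C)Cl`: C9-B5 forms, C1-Cl7 forms, and B5-Cl7 breaks. As drawn, from left to right, this step is a haloboration of an alkyne, boron and the halogen adding to one side over four centres. In the alkyne `[CH:1]#[C:9]C(C)(C)c1ccccc1`, C9 carries a carbon with two methyl groups and a phenyl ring, and C1 is the end of the chain, with one hydrogen. In `C[B:5](Cl)[Cl:7]`, B5 carries a methyl group and two chlorine atoms, and Cl7 is one of those two. C9-C1 is a triple bond in the alkyne and a double bond in `C[B:5](Cl)/[C:9](=[CH:1]\[Cl:7])C(C)(C)c1ccccc1`, where C9 bears boron and C1 bears Cl7 and its hydrogen. B5 keeps its methyl group and the other chlorine atom.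

All of this is read from the drawn structures and says nothing yet about energy. The open questions concern one saddle point. How high does it stand? From which starting point is that height counted? What becomes of the number when the energy method changes on the same geometries? And where does the step end?

The setting, unless another is named: electronic energy, ωB97M-V/def2-TZVP//B3LYP-D3(BJ)/def2-SVP, the gas phase, with a barrier measured from the separated molecules. The saddle point of this step carries an 18.5 kcal/mol barrier at ωB97M-V/def2-TZVP//B3LYP-D3(BJ)/def2-SVP in the gas phase, in electronic energy, above the separated molecules. The same saddle point also carries a 24.9 kcal/mol barrier at ωB97M-V/def2-TZVP//B3LYP-D3(BJ)/def2-SVP in the gas phase, in electronic energy, above the complex of the two partners. Both figures describe one structure, and the zero is what differs between them.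

The geometries were optimised at a level of their own, and the gap between the two zeros can be stated there too. Counted from the complex of the two partners the barrier in electronic energy at B3LYP-D3(BJ)/def2-SVP in the gas phase is 8.5 kcal/mol higher than counted from the separated molecules. One caution: in a basis of this size each partner borrows the other's basis functions once the two are close, which lowers the complex and the transition state by a few kcal/mol against the separated molecules (basis-set superposition).

That leaves the method. What does the barrier do when the structures stay as they are and the energy alone is evaluated anew? Level after level on the same structures (the saddle point and the minima on both sides, from B3LYP-D3(BJ)/def2-SVP), the barrier in electronic energy above the separated molecules in the gas phase reads 14.7 kcal/mol at B3LYP-D3(BJ)/def2-SVP, 18.7 kcal/mol at M06-2X/6-311+G(d,p), 20.7 kcal/mol at M06-2X/def2-TZVP, 16.6 kcal/mol at ωB97X-D/def2-SVP and 18.5 kcal/mol at ωB97M-V/def2-TZVP. The same comparison can be made one level at a time. With B3LYP-D3(BJ)/def2-SVP as the reference, M06-2X/6-311+G(d,p)//B3LYP-D3(BJ)/def2-SVP gives a barrier, counted from the separated molecules, that is 4.0 kcal/mol higher, in electronic energy in the gas phase, and with B3LYP-D3(BJ)/def2-SVP as the reference, M06-2X/def2-TZVP//B3LYP-D3(BJ)/def2-SVP gives a barrier, counted from the separated molecules, that is 6.0 kcal/mol higher, in electronic energy in the gas phase. Likewise, with B3LYP-D3(BJ)/def2-SVP as the reference, ωB97X-D/def2-SVP//B3LYP-D3(BJ)/def2-SVP gives a barrier, counted from the separated molecules, that is 1.9 kcal/mol higher, in electronic energy in the gas phase.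

What remains is the far end of the path, at the product. The path shows a -9.4 kcal/mol reaction energy at B3LYP-D3(BJ)/def2-SVP in the gas phase, in electronic energy, between the minima at the two ends of the path. The step ends with a -7.5 kcal/mol reaction energy at ωB97M-V/def2-TZVP//B3LYP-D3(BJ)/def2-SVP in the gas phase, in electronic energy, between the minima at the two ends of the path.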